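Two bonds have to break in `COC(=O)[C:1]1=[C:9](C(=O)N(C)C)[C@@H:5]2O[C@H:6]1[CH:7]=[CH:4]2>>COC(=O)[c:1]1[c:9](C(=O)N(C)C)[cH:5]o[cH:6]1.[CH:4]#[CH:7]`: C5-C4 and C6-C7. Nothing new has to be joined. C5-C9 and C1-C6 rise to double bonds, C9-C1 drops to a single bond, and C7-C4 rises to a triple bond. The bridging oxygen stays on C5 and C6, the ester group stays on C1, and the dimethylamide group stays on C9. The oxygen, C5, C9, C1 and C6 make up the five-membered ring of the furan, while C4 and C7 leave as the alkyne. As drawn, from left to right, this step is a retro-Diels-Alder loss of an alkyne from a 7-oxanorbornadiene to a furan.

What has to be known about this step? To begin with, where the structures come from: the saddle point and the minima on both sides were optimised at B3LYP-D3(BJ)/def2-SVP, and every other level below is a single point on those geometries. Three questions stay open. How high is the saddle point above the reactant? What is the energy between the separate molecules of the two sides? How far do those two numbers differ from one level to the next?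

A convention has to be fixed before any of this can be answered: energies are given in electronic energy at B3LYP-D3(BJ)/def2-SVP in the gas phase, unless something else is named, and a barrier is counted from the reactant at its lowest located minimum. Starting where the structures were found, the calculation assigns the step a 37.9 kcal/mol barrier in electronic energy above the reactant at its lowest located minimum at B3LYP-D3(BJ)/def2-SVP in the gas phase. Its two sides are separated by a reaction energy of 19.1 kcal/mol in electronic energy between the separate, relaxed molecules of the two sides at B3LYP-D3(BJ)/def2-SVP in the gas phase.

What part does the dispersion term play in the barrier? Strip that term away and the step has a 38.4 kcal/mol barrier in electronic energy above the reactant at its lowest located minimum at B3LYP/def2-SVP//B3LYP-D3(BJ)/def2-SVP in the gas phase. The two sides then stand at a reaction energy of 13.3 kcal/mol in electronic energy between the separate, relaxed molecules of the two sides at B3LYP/def2-SVP//B3LYP-D3(BJ)/def2-SVP in the gas phase. At B3LYP-D3(BJ)/def2-SVP, in electronic energy, the D3(BJ) dispersion term moves the barrier, counted from the reactant at its lowest located minimum, by 0.5 kcal/mol, which counts as about the same.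

A sceptic next changes the basis set and the method at once, and asks what becomes of the same saddle point. With M06-2X/def2-TZVP on those structures, the calculation arrives at a 38.3 kcal/mol barrier in electronic energy above the reactant at its lowest located minimum at M06-2X/def2-TZVP//B3LYP-D3(BJ)/def2-SVP in the gas phase. For the whole step it has a reaction energy of 14.9 kcal/mol in electronic energy between the separate, relaxed molecules of the two sides at M06-2X/def2-TZVP//B3LYP-D3(BJ)/def2-SVP in the gas phase. Going from B3LYP-D3(BJ)/def2-SVP to M06-2X/def2-TZVP//B3LYP-D3(BJ)/def2-SVP, in electronic energy in the gas phase, moves the barrier, counted from the reactant at its lowest located minimum, by 0.4 kcal/mol, which counts as about the same.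

One more level remains to be questioned, on the very same structures. Here the saddle point stands at a 42.2 kcal/mol barrier in electronic energy above the reactant at its lowest located minimum at ωB97M-V/def2-TZVP//B3LYP-D3(BJ)/def2-SVP in the gas phase. The two sides are separated by a reaction energy of 19.2 kcal/mol in electronic energy between the separate, relaxed molecules of the two sides at ωB97M-V/def2-TZVP//B3LYP-D3(BJ)/def2-SVP in the gas phase. Going from B3LYP-D3(BJ)/def2-SVP to ωB97M-V/def2-TZVP//B3LYP-D3(BJ)/def2-SVP, in electronic energy in the gas phase, raises the barrier, counted from the reactant at its lowest located minimum, by 4.3 kcal/mol.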